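Which bonds have to be made and broken in `Brc1ccc([C:6]2=[CH:9][C@H:2]([B:5]3OCCO3)[CH:7]=[CH:8]2)cc1>>Brc1ccc([C:6]2=[CH:8][C@@H:7]([B:5]3OCCO3)[CH:2]=[CH:9]2)cc1`? As drawn, from left to right, this step is a [1,5]-sigmatropic shift of a boryl group around a cyclopentadiene ring. The two sides of this step are mirror images of one molecule, which a drawing without stereo marks does not show: the step is degenerate. You have one bond to make, B5-C7, and one to break, B5-C2.

Start with the reactant. What is it? It is a cyclopentadiene, a five-membered carbon ring of C2, C7, C8, C6 and C9, with C6-C9 and C7-C8 drawn as its two double bonds. C2 is the one ring carbon outside those double bonds, and it carries a hydrogen and the boryl group. What does that group look like? B5 sits in a second five-membered ring, made up of B5, two oxygens and two methylene carbons. And the other ring positions? C7, C8 and C9 each carry one hydrogen, and C6 carries a para-bromophenyl group.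

Which carbon receives the boryl group? C7, a direct ring neighbour of C2. What becomes of the double bonds? C7-C8 drops to a single bond, C6-C9 drops to a single bond, C2-C9 rises to a double bond and C8-C6 rises to a double bond. In the product, C7 bears a hydrogen and the boryl group, and C2 bears a hydrogen alone.

The geometries come from B3LYP-D3(BJ)/def2-SVP; the barriers, electronic energies in the gas phase, count from the reactant at its lowest located minimum. 13.4 kcal/mol at B3LYP-D3(BJ)/def2-SVP, 15.0 kcal/mol at B3LYP-D3(BJ)/def2-TZVP: this step's barrier moves by +1.6 kcal/mol between the two. The median move among 92 steps of its class computed alike is +0.8 kcal/mol; eight of ten are found in the span from +0.3 kcal/mol to +1.5 kcal/mol: this step lies over the upper end of that span. Take the barrier at B3LYP-D3(BJ)/def2-SVP of a next step computed alike and add the median of its class; the barrier at B3LYP-D3(BJ)/def2-TZVP should lie within 0.7 kcal/mol of that: eight of ten or more of the steps counted came within the allowance. This step itself: 13.4 kcal/mol at B3LYP-D3(BJ)/def2-SVP against 15.0 kcal/mol at B3LYP-D3(BJ)/def2-TZVP, 1.6 kcal/mol apart; with the median added 14.2 kcal/mol, 0.8 kcal/mol apart: outside the allowance. This step is not among the 92 steps counted.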